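The question: how high is the barrier of the silicon step drawn below at each of four levels of theory, all applied to one set of optimised structures?

The reactant is `[N:2]#[C:3][CH2:6][SiH2:5]Cc1ccccc1`. Its silicon atom, Si5, carries two hydrogens, a benzyl group and the methylene carbon C6. That methylene carbon bears the cyano group, in which C3 is triple-bonded to N2, so silicon and nitrogen stand at the two ends of a chain of four atoms: Si5, C6, C3 and N2. The phenyl ring and its methylene link lie outside this chain and appear unchanged on both sides of the drawing. The whole step reads `c1ccc(C[SiH2:5][CH2:6][C:3]#[N:2])cc1>>c1ccc(C[SiH2:5][N:2]=[C:3]=[CH2:6])cc1`.

As drawn, from left to right, this step is a 1,3 shift of silicon from carbon to nitrogen in alpha-silyl nitriles.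

Comparing the two sides of the drawing, Si5-N2 forms and Si5-C6 breaks. C6-C3 rises to a double bond, and the triple bond C3-N2 drops to a double bond. C6 keeps its two hydrogens and ends as a terminal methylene end, while Si5 keeps its benzyl group and its two hydrogens.

The saddle point and the minima on both sides were optimised at B3LYP-D3(BJ)/def2-SVP, and each other level is a single point on those structures. Three things are open. How high is the barrier at each level? What reaction energy goes with each? How far does each level stand from the level of the geometry?

For what comes next, the level here is B3LYP-D3(BJ)/def2-SVP in the gas phase and the kind of energy electronic energy, save where another is named; a barrier is measured from the reactant at its lowest located minimum.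

The calculation starts from a barrier in electronic energy above the reactant at its lowest located minimum at B3LYP-D3(BJ)/def2-SVP in the gas phase that comes to 56.7 kcal/mol. The first single point yields a barrier in electronic energy above the reactant at its lowest located minimum at B3LYP/def2-SVP//B3LYP-D3(BJ)/def2-SVP in the gas phase that comes to 58.2 kcal/mol. The second brings a barrier in electronic energy above the reactant at its lowest located minimum at ωB97M-V/def2-TZVP//B3LYP-D3(BJ)/def2-SVP in the gas phase that comes to 54.1 kcal/mol. The third brings a barrier in electronic energy above the reactant at its lowest located minimum at ωB97X-D/6-311+G(d,p)//B3LYP-D3(BJ)/def2-SVP in the gas phase that comes to 59.0 kcal/mol.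

Now the reaction energies, taken on the same structures and in the same order of levels. The first entry is a reaction energy of 9.2 kcal/mol in electronic energy between the reactant and the product, each at its lowest located minimum at B3LYP-D3(BJ)/def2-SVP in the gas phase. Next comes a reaction energy of 8.9 kcal/mol in electronic energy between the reactant and the product, each at its lowest located minimum at B3LYP/def2-SVP//B3LYP-D3(BJ)/def2-SVP in the gas phase. Then comes a reaction energy of 10.7 kcal/mol in electronic energy between the reactant and the product, each at its lowest located minimum at ωB97M-V/def2-TZVP//B3LYP-D3(BJ)/def2-SVP in the gas phase. The series closes with a reaction energy of 13.0 kcal/mol in electronic energy between the reactant and the product, each at its lowest located minimum at ωB97X-D/6-311+G(d,p)//B3LYP-D3(BJ)/def2-SVP in the gas phase.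

What remains is the distance of each barrier from the level of the geometry, again in the same order. The dispersion term has its own entry here: at B3LYP-D3(BJ)/def2-SVP, in electronic energy, the D3(BJ) dispersion term lowers the barrier, counted from the reactant at its lowest located minimum, by 1.5 kcal/mol. For the next level, set against B3LYP-D3(BJ)/def2-SVP, ωB97M-V/def2-TZVP//B3LYP-D3(BJ)/def2-SVP lowers the barrier, counted from the reactant at its lowest located minimum, by 2.6 kcal/mol, both in electronic energy in the gas phase. For the last one, set against B3LYP-D3(BJ)/def2-SVP, ωB97X-D/6-311+G(d,p)//B3LYP-D3(BJ)/def2-SVP raises the barrier, counted from the reactant at its lowest located minimum, by 2.3 kcal/mol, both in electronic energy in the gas phase.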